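`Clc1ccc([C:2]#[N+:1][S-:5])cc1.C[Se][CH:9]=[CH2:4]`

A benzene ring with chlorine para to the point of attachment sits on C2, and a selenium atom carrying a methyl group sits on C9. The step as drawn is `Clc1ccc([C:2]#[N+:1][S-:5])cc1.C[Se][CH:9]=[CH2:4]>>C[Se][C@H:9]1[S:5][N:1]=[C:2](c2ccc(Cl)cc2)[CH2:4]1`. As drawn, from left to right, this step is a 1,3-dipolar cycloaddition of a nitrile sulfide to an alkene. In the left-hand molecule C2 is triple-bonded to N1, N1 bears the formal positive charge, and the S5 attached to it bears the formal negative charge. The atoms C2 and S5 are thus the two ends of a chain of three atoms. In the other molecule C9 is double-bonded to C4, and C4 is a methylene end. Two bonds form, C2-C4 and S5-C9. The drawing pairs the ring-bearing C2 with the methylene end C4, and S5 with the selenium-bearing C9. C4-C9 drops to a single bond. C2-N1 is drawn as a triple bond on the left and as a double bond on the right. The product holds a five-membered ring of three carbons, one nitrogen and one sulfur, and it carries no formal charges. Selenium stands on the ring carbon next to sulfur, and the chlorinated benzene ring on the ring carbon next to nitrogen.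

The path from this pair of structures can now be followed. What follows is electronic energy at B3LYP-D3(BJ)/def2-SVP in the gas phase wherever nothing else is named, with each barrier counted from the complex of the two partners. The bond orders are of Wiberg's kind, in the IAO basis. On the climb, the atoms to watch are C2 and C4, and S5 and C9: 25% into the stretch of the path in which the bonds change, the electronic energy at B3LYP-D3(BJ)/def2-SVP in the gas phase stands at 11.7 kcal/mol above the complex of the two partners; C2-C4 is 2.28 Å long (bond order 0.24), S5-C9 is 2.99 Å long (0.16). Where does the transition state lie? The transition state lies at 29% of the stretch of the path in which the bonds change. How high does it stand? The calculation gives a barrier of 11.9 kcal/mol in electronic energy above the complex of the two partners at B3LYP-D3(BJ)/def2-SVP in the gas phase. Beside it stands a barrier of 15.6 kcal/mol in electronic energy above the complex of the two partners at ωB97M-V/def2-TZVP//B3LYP-D3(BJ)/def2-SVP in the gas phase. Is the transition state nearer the reactant end or the product end of the bond changes? Judged by how far the bond changes have come, the transition state is early. Along the path the bonds change in one stage. Turning again to C2-C4 and S5-C9, 100% into the stretch of the path in which the bonds change, the electronic energy at B3LYP-D3(BJ)/def2-SVP in the gas phase stands at 28.8 kcal/mol below the complex of the two partners; C2-C4 is 1.53 Å long (bond order 0.98), S5-C9 is 2.05 Å long (0.87). The point at 100% of that stretch is not the path's end: its energy stands 7.2 kcal/mol above the minimum at the product end of the path. The calculation finds a reaction energy of -36.0 kcal/mol in electronic energy between the minima at the two ends of the path at B3LYP-D3(BJ)/def2-SVP in the gas phase. On the same geometries the more reliable ωB97M-V/def2-TZVP gives this step a reaction energy of -45.8 kcal/mol.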